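`[H]/N=[C:1](/C)[C:6](C)(C)/[CH:2]=[N:8]/C`

Two methyl groups and no hydrogen sit on C6, the carbon that links the two halves of the reactant. On one side of C6 stands C1, which carries a methyl group and a double bond to a nitrogen bearing hydrogen. On the other side stands C2, which carries one hydrogen and a double bond to N8, and N8 carries a methyl group. The step under discussion is `[H]/N=[C:1](/C)[C:6](C)(C)/[CH:2]=[N:8]/C>>[H]/N=[C:1](/C)[N:8](C)[CH:2]=[C:6](C)C`.

Read across the arrow, the drawings fix what has to change. N8-C1 forms as a new bond, and C1-C6 breaks. C6-C2 rises to a double bond, and N8-C2 drops to a single bond. C1 keeps its methyl group and its nitrogen bearing hydrogen, while its partner changes from C6 to N8. At the saddle point the reacting atoms C1, C6, C2 and N8 form a ring of four atoms. The calculation located this saddle point and the minima on both sides at B3LYP-D3(BJ)/def2-SVP, in the gas phase, and every other level in this discussion is a single point on those geometries.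

Three questions are open for this one saddle point. What does the dispersion term contribute to the barrier? How far does the barrier differ when the energies are taken at another level? And what becomes of the reaction energy from level to level?

From here on, barriers are counted from the minimum at the reactant end of the path; unless something else is named they are given in electronic energy, in the gas phase, at B3LYP-D3(BJ)/def2-SVP. The shifts come ahead of the barriers themselves, and the dispersion term comes at the head of them: at B3LYP-D3(BJ)/def2-SVP, in electronic energy, the D3(BJ) dispersion term moves the barrier, counted from the minimum at the reactant end of the path, by 0.2 kcal/mol, which counts as about the same. For the next single point, in electronic energy in the gas phase, the change from B3LYP-D3(BJ)/def2-SVP to M06-2X/def2-TZVP//B3LYP-D3(BJ)/def2-SVP raises the barrier, counted from the minimum at the reactant end of the path, by 2.4 kcal/mol. For the remaining single point, in electronic energy in the gas phase, the change from B3LYP-D3(BJ)/def2-SVP to ωB97M-V/def2-TZVP//B3LYP-D3(BJ)/def2-SVP raises the barrier, counted from the minimum at the reactant end of the path, by 2.9 kcal/mol.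

How high does the saddle point stand at each level? On the geometries optimised at B3LYP-D3(BJ)/def2-SVP, the saddle point's and those of the minima on both sides, the barrier in electronic energy above the minimum at the reactant end of the path in the gas phase comes to 56.0 kcal/mol at B3LYP-D3(BJ)/def2-SVP, 56.2 kcal/mol at B3LYP/def2-SVP, 58.3 kcal/mol at M06-2X/def2-TZVP and 58.9 kcal/mol at ωB97M-V/def2-TZVP.

The two ends of the path remain. In the product, C2 and C6 share the double bond, and N8 is bonded to C1, to C2 and to its methyl carbon. For this change from reactant to product, the calculation arrives at a -5.5 kcal/mol reaction energy in electronic energy between the minima at the two ends of the path at B3LYP-D3(BJ)/def2-SVP in the gas phase. Its companion among the single points is a -5.6 kcal/mol reaction energy in electronic energy between the minima at the two ends of the path at B3LYP/def2-SVP//B3LYP-D3(BJ)/def2-SVP in the gas phase. Alongside these stands a -4.1 kcal/mol reaction energy in electronic energy between the minima at the two ends of the path at M06-2X/def2-TZVP//B3LYP-D3(BJ)/def2-SVP in the gas phase. The set closes with a -2.3 kcal/mol reaction energy in electronic energy between the minima at the two ends of the path at ωB97M-V/def2-TZVP//B3LYP-D3(BJ)/def2-SVP in the gas phase.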